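Both reactions share one skeleton and one set of bond changes, drawn here for the 2-fluorophenyl member: `C[N+:7]([C-:3](c1ccccc1F)[CH:2]=[CH2:5])=[CH2:8]>>C[N:7]1[C:3](c2ccccc2F)=[CH:2][CH2:5][CH2:8]1`. The 4-fluorophenyl member starts from `[CH2:5]=[CH:2][C-:3](c1ccc(F)cc1)[N+:7](=[CH2:8])C` and ends at `C[N:7]1[CH2:8][CH2:5][CH:2]=[C:3]1c1ccc(F)cc1`. In each reactant N7 carries a methyl group and the methylene end C8, and C3 carries the aryl ring and the vinyl group made of C2 and C5. Each drawn product has a five-membered ring with one nitrogen atom. C8-C5 is the new bond that closes it. C3-C2 rises to a double bond, while N7-C8 and C2-C5 each drop to a single bond.

What differs is the place of one fluorine atom on the aryl ring. That ring stands on C3, an atom of the reacting chain. The fluorine itself stands on no reacting atom. In the 2-fluorophenyl member it stands on the ring carbon next to the one joined to C3; in the 4-fluorophenyl member it stands on the ring carbon opposite that one. Does this shift of one atom on the aryl ring change the barrier of the ring closure? What happens to the new bond at the transition state, and to the charges at its two ends? Where does each step end?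

Energies are given in electronic energy at ωB97M-V/def2-TZVP//B3LYP-D3(BJ)/def2-SVP in the gas phase, unless something else is named, and a barrier is counted from the reactant at its lowest located minimum. For the barrier of this ring closure, from the 2-fluorophenyl member to the 4-fluorophenyl member the barrier in electronic energy above the reactant at its lowest located minimum at ωB97M-V/def2-TZVP//B3LYP-D3(BJ)/def2-SVP in the gas phase goes down by 1.6 kcal/mol, from 10.6 kcal/mol to 9.0 kcal/mol.

For the transition states, bond orders are Wiberg bond orders in the IAO basis and charges are IAO charges, at B3LYP-D3(BJ)/def2-SVP. Along the path, the transition state is early in both members. C8 and C5 each stand two bonds from C3. How far has C8-C5 come in each member, and what charge sits on C8 and on C5? The two members are about the same in the share of its change in bond order that C8-C5 has made, the charge on C8 and the charge on C5, all at the transition state.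

Now the end of the step. The reaction energy in electronic energy between the separate, relaxed molecules of the two sides at ωB97M-V/def2-TZVP//B3LYP-D3(BJ)/def2-SVP in the gas phase for the 4-fluorophenyl member, -46.9 kcal/mol, is lower than that for the 2-fluorophenyl member, -44.7 kcal/mol.

For the same two members at the geometry's own level, the barrier in electronic energy above the reactant at its lowest located minimum at B3LYP-D3(BJ)/def2-SVP in the gas phase for the 4-fluorophenyl member, 10.6 kcal/mol, is lower than that for the 2-fluorophenyl member, 12.0 kcal/mol.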